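Groups at the reacting atoms in `COC(=O)[N-:4][N+:9](C)=[CH2:6].C[C:7]#[C:5]CO>>COC(=O)[N:4]1[N:9](C)[CH2:6][C:5](CO)=[C:7]1C`: N4 carries a methoxycarbonyl group and the formal negative charge, while its neighbour N9 carries a methyl group and the formal positive charge and is double-bonded to C6, a methylene end.

The step drawn here, read from left to right, is a 1,3-dipolar cycloaddition of an azomethine imine to an alkyne.

The alkyne is `C[C:7]#[C:5]CO`, a neutral molecule: C7 carries a methyl group, and C5 carries a hydroxymethyl group. Two bonds form. C6-C5 joins the methylene end to the alkyne carbon with the hydroxymethyl group, and N4-C7 joins the nitrogen with the methoxycarbonyl group to the alkyne carbon with the methyl group. C6-N9 drops to a single bond. C5-C7, a triple bond in the alkyne, is a double bond in the product `COC(=O)[N:4]1[C:7](C)=[C:5](CO)[CH2:6][N:9]1C`. That product is a five-membered ring of N4, N9, C6, C5 and C7, and both of its ring nitrogens are drawn neutral.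

All barriers rest on electronic energies from B3LYP-D3(BJ)/def2-SVP; nothing was optimised in a solvent model: the gas-phase geometries are kept, and the energy in such a model is computed on them as they are; barriers are heights above the separated molecules.

This step's barrier stands at 5.6 kcal/mol in a conductor-like polarizable continuum model of acetonitrile and at 5.2 kcal/mol in the SMD (solvation model based on density) continuum model of acetonitrile, and the shift is -0.4 kcal/mol.

Across the 207 steps counted in this class, the shifts centre on a median of -0.7 kcal/mol, with eight of ten inside -1.3 kcal/mol to -0.3 kcal/mol; this step, itself counted, lies within that span.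

As for a further step of this class, take 0.7 kcal/mol off the value in the conductor-like model of acetonitrile, and the result estimates that step's barrier in the SMD model of acetonitrile; that estimate has a margin of 0.6 kcal/mol, the farthest that the span runs from its median; no error of a continuum model is in that margin, only the spread of the shift; the margin of this class is larger than half of its median shift (0.6 kcal/mol against 0.7 kcal/mol): in eight of ten counted steps the barrier shifts the same way, by -1.3 kcal/mol at one end and -0.3 kcal/mol at the other.

For the step at hand, 5.6 kcal/mol less 0.7 kcal/mol gives 4.9 kcal/mol; the calculation in the SMD model of acetonitrile gives 5.2 kcal/mol, a distance of 0.3 kcal/mol, inside the margin; the barrier in the conductor-like model of acetonitrile, left as it is, lies 0.4 kcal/mol from the value computed in the SMD model of acetonitrile.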